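Note to self, reading the drawing of `N[CH:4](C[CH:5]=[O:7])[CH:1](O)[OH:3]>>O[CH:1]=[O:3].N[CH:4]1C[CH:5]1[OH:7]`: C1 bears two hydroxyl groups, one of them O3-H3; the neighbouring C4 bears an amino group; and C5, one methylene away from C4, is an aldehyde carbon with its double bond to O7. C1, C4 and C5 each carry one hydrogen as drawn. In this step, as in every member of its class, a carbon-carbon bond forms, a hydrogen-oxygen bond forms, a carbon-carbon bond breaks, a hydrogen-oxygen bond breaks, a carbon-oxygen single bond becomes a double bond and a carbon-oxygen double bond becomes a single bond; the members are steps that start from one molecule, all from two public data sets and recomputed here. The class takes in which changing bonds share an atom and leaves out all else in a structure; in size the members go up to 10 non-hydrogen atoms. The reactant `N[CH:4](C[CH:5]=[O:7])[CH:1](O)[OH:3]` is an open chain of four carbons, C5, a methylene, C4 and C1, with the aldehyde at one end and the geminal diol at the other. C1-C4 breaks, and C4-C5 forms across the methylene. O3-H3 breaks and O7-H3 forms. C1-O3 rises to a double bond and C5-O7 drops to a single bond. At the saddle point the reacting atoms form a ring of six: C1, C4, C5, O7, H3 and O3. What is new in the products: `[O:3]=[CH:1]O` is formic acid, with C1 now bearing the double bond to O3 beside its hydroxyl group, and `N[CH:4]1C[CH:5]1[OH:7]` is a cyclopropane ring of C4, the methylene and C5, where C4 bears the amino group and C5 the hydroxyl group O7-H3. The two barriers are taken from the minimum at the reactant end of the path; one level serves throughout, B3LYP-D3(BJ)/def2-SVP in the gas phase, for geometries and harmonic frequencies too; in this class one molecule passes through the saddle point. No vibration is ever at rest; what all of them keep at absolute zero is the zero-point energy, and its change enters the barrier. For this step the calculation gives 51.6 kcal/mol in electronic energy and 47.3 kcal/mol with zero-point energy: its correction is -4.3 kcal/mol. Four in five of 162 counted steps of the class show a correction from -4.6 kcal/mol to -2.2 kcal/mol, median -3.3 kcal/mol; this step's correction lies inside that range. With 3.3 kcal/mol taken off, the electronic barrier met the barrier with zero-point energy within 1.3 kcal/mol in at least four of five counted steps; the same serves for a further step of the class. On this step the rule predicts 48.3 kcal/mol, the calculation finds 47.3 kcal/mol, 1.0 kcal/mol away, inside the margin.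

How often such an estimate holds was counted on some computed cases of the class; for further cases it may hold less often.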